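`C/[CH:1]=[N:8]\N.C[N:6](C)[C:7]#N`

A methyl group and a hydrogen sit on C1, an amino group sits on N8, and a double bond joins these two atoms; two methyl groups sit on N6, and C7, its neighbour, carries a triple bond to a nitrogen atom: `C/[CH:1]=[N:8]\N.C[N:6](C)[C:7]#N>>C[CH:1]([C:7]#N)[N:8](N)[N:6](C)C`. The bonds that change in this step: a carbon-carbon bond forms, a nitrogen-nitrogen bond forms, a carbon-nitrogen bond breaks and a carbon-nitrogen double bond becomes a single bond; the members of its class, steps that start from two molecules, drawn from a public data set and recomputed here, share this pattern. For the class it counts which bonds change and which of them share an atom, nothing else in the molecules; no member has more than 10 non-hydrogen atoms.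

What are the two molecules? The one holding C1 and N8 is the hydrazone of acetaldehyde. The one holding N6 and C7 is dimethylcyanamide, a cyano group on a dimethylamino nitrogen.

Which bonds change between these atoms? N6-C7 breaks. C7-C1 forms as a new bond, and N6-N8 forms as a new bond. C1-N8 drops to a single bond. At the saddle point C1, N8, N6 and C7 stand in a ring of four atoms.

What is new in the product? C1 now bears the methyl group, the hydrogen, the cyano group and N8. N8 now bears C1, the amino group and N6, with its two methyl groups. Three nitrogen atoms stand in a chain.

The two barriers told here count from the separated molecules; in this class two molecules meet at the saddle point; all at B3LYP-D3(BJ)/def2-SVP in the gas phase, the geometries and harmonic frequencies too. No vibration is ever at rest; what all of them keep at absolute zero is the zero-point energy, and its change enters the barrier. With zero-point energy the barrier of this step reads 53.7 kcal/mol, in electronic energy 53.0 kcal/mol: they differ by the correction, +0.7 kcal/mol. Four in five of 44 counted steps of the class show a correction from 0.0 kcal/mol to +1.3 kcal/mol, median +0.7 kcal/mol; this step's correction lies inside that range. On a further step of the class add 0.7 kcal/mol to the electronic barrier and keep a margin of 0.7 kcal/mol: that held in at least four of five counted steps. Here: 53.7 kcal/mol by the sum, 53.7 kcal/mol by the calculation: 0.0 kcal/mol apart, inside the margin.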